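`CC[N:3]=[N+:2]=[N-:1].COC(=O)OC[C:4]#[CH:7]>>CC[n:3]1[n:2][n:1][cH:7][c:4]1COC(=O)OC`

`COC[N:3]=[N+:2]=[N-:1].COC(=O)OC[C:4]#[CH:7]>>COC[n:3]1[n:2][n:1][cH:7][c:4]1COC(=O)OC`

The pair shown is made of two reactions of a single class: from left to right as drawn, a 1,3-dipolar cycloaddition of an azide to an alkyne each time.

The alkyne is the same in the ethyl member and the methoxymethyl member: a terminal alkyne, with hydrogen on C7 and, on C4, a methylene that leads through oxygen to a methyl carbonate. On each left-hand side this alkyne stands beside an organic azide, a chain of three nitrogens with a plus charge on N2 and a minus charge on N1. Each right-hand side is a single molecule, a triazole: a five-membered ring of N3, N2, N1, C7 and C4, with no formal charges. Two bonds are new on the right, N3-C4 and N1-C7, and they join the two starting molecules. The triple bond of the alkyne is gone, and the charges of the azide with it; C4 and C7 are neighbours in the ring. The one group changed between the members is the group on N3, ethyl in the ethyl member and methoxymethyl in the methoxymethyl member. Both groups put a methylene on N3; past it, ethyl ends in a methyl, and methoxymethyl in an oxygen carrying a methyl. The group therefore sits on an atom whose bonds change: on the left at the end of the azide chain, on the right on a ring nitrogen beside C4.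

The four reaction energies are electronic energies, computed for the gas phase; lower means more negative or less positive, and a lower member is named only where the two differ by more than 1.0 kcal/mol; the same structures, those optimised at B3LYP-D3(BJ)/def2-SVP, are used at both levels; a reaction energy is, for both members, the difference between the separate, relaxed molecules of the two sides, left-hand side subtracted from right-hand side. For the reaction energy at B3LYP-D3(BJ)/def2-SVP the calculation returns -79.4 kcal/mol for the ethyl member and -80.6 kcal/mol for the methoxymethyl member; the methoxymethyl member's reaction energy is the lower of the two, by 1.2 kcal/mol. The ethyl member's reaction energy at ωB97M-V/def2-TZVP amounts to -78.2 kcal/mol, the methoxymethyl member's to -78.4 kcal/mol, 0.2 kcal/mol from each other: no lower member is named. On paper, the methoxymethyl member's reaction forwards and the ethyl member's backwards add up to an exchange, whose energy is the methoxymethyl member's reaction energy less the ethyl member's. From B3LYP-D3(BJ)/def2-SVP to ωB97M-V/def2-TZVP, +1.2 kcal/mol is the shift of the ethyl member's reaction energy and +2.2 kcal/mol that of the methoxymethyl member's; the difference was -1.2 kcal/mol and becomes -0.2 kcal/mol: a change of 1.0 kcal/mol. In this class, where 420 pairs of 327 reactions are counted, the median shift of a reaction energy is 0.6 kcal/mol in size, the median change of a difference 0.4 kcal/mol; eight in ten differences change by 0.8 kcal/mol or less; for the 264 pairs that can be ranked at B3LYP-D3(BJ)/def2-SVP, the ranking at ωB97M-V/def2-TZVP is the same in 237, reversed in none and too close to call in 27; this pair was itself counted. On a further pair from this class, no correction is applied: the difference at B3LYP-D3(BJ)/def2-SVP is taken over at ωB97M-V/def2-TZVP, and eight times out of ten that misses by 0.8 kcal/mol or less; of the 264 ranked pairs the ranking survives in 237; the 0.4 kcal/mol of a difference compares with 0.6 kcal/mol for a reaction energy on its own: larger, though not double; the counts compare one setting with the other and give no verdict on either level. Carried over unchanged, this pair's difference would be off by 1.0 kcal/mol, outside the 0.8 kcal/mol allowed; at B3LYP-D3(BJ)/def2-SVP the lower reaction energy belongs to the methoxymethyl member; at ωB97M-V/def2-TZVP the call is too close.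

How often such an estimate holds was counted on some computed cases of the class; for further cases it may hold less often.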